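For `C[Si](C)(C)C/C=[C:3]1/[CH2:2][C:5](=O)[O:6]1>>C[Si](C)(C)CC=[C:3]=[O:6].O=[C:5]=[CH2:2]`, the bonds that have to break are C2-C3 and C5-O6. As drawn, from left to right, this step is a [2+2] cycloreversion of a 4-alkylidene beta-lactone to two ketenes. The reactant `C[Si](C)(C)C/C=[C:3]1/[CH2:2][C:5](=O)[O:6]1` has a four-membered lactone ring made up of C2, C3, O6 and C5. C2 is a methylene carbon. C3 carries an exocyclic double bond to a carbon with one hydrogen and a trimethylsilylmethyl group. C5 is the carbonyl carbon, with its carbonyl oxygen outside the ring, and O6 is the ring oxygen. The product side has two separate molecules, and no bond joins atoms that are unbonded in the reactant. One molecule is the substituted ketene `C[Si](C)(C)CC=[C:3]=[O:6]`, with C3 as its central carbon: O6-C3 rises to a double bond, and O6 is the terminal oxygen. The second double bond at C3 runs to the carbon that carries the trimethylsilylmethyl group. The other molecule is the unsubstituted ketene `[CH2:2]=[C:5]=O`, with C5 as its central carbon: C2-C5 rises to a double bond, and C2 is the methylene end. The second double bond at C5 runs to the carbonyl oxygen. Electronic energies in the gas phase are used throughout; each reaction energy is taken between the separate, relaxed molecules of the two sides; the geometries come from B3LYP-D3(BJ)/def2-SVP and stay the same at both levels. At B3LYP/def2-SVP this step's reaction energy is 27.0 kcal/mol; at B3LYP-D3(BJ)/def2-SVP it is 31.0 kcal/mol; that is a shift of +4.0 kcal/mol. Among the 54 steps counted for this class, the shift has its median at +3.9 kcal/mol; +3.2 kcal/mol to +5.5 kcal/mol holds eight of ten; among those counted, this step lies inside that span. Given a further step of the class, the reaction energy at B3LYP-D3(BJ)/def2-SVP is estimated as the one at B3LYP/def2-SVP plus 3.9 kcal/mol, allowing 1.6 kcal/mol (how far that span reaches from its median); the margin is on the shift between the two levels alone, not on how accurate either level is. On this step: 27.0 kcal/mol plus 3.9 kcal/mol gives 30.9 kcal/mol; at B3LYP-D3(BJ)/def2-SVP the calculation gives 31.0 kcal/mol, 0.1 kcal/mol away, inside the margin.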